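What is the barrier of the step `C1CC1[N+:8](=[CH2:1])[O-:2].FC(F)(F)[C:9]#[N:7]>>FC(F)(F)[C:9]1=[N:7][CH2:1][N:8](C2CC2)[O:2]1`, and how many numbers can that one word stand for?

The ring in which the bonds change has five atoms: C1, N8, O2, C9 and N7. Three of them come from the nitrone `[CH2:1]=[N+:8]([O-:2])C1CC1`. There C1 is a methylene end, double-bonded to N8, and N8 also carries O2 and a cyclopropyl ring. N8 has a positive formal charge and O2 a negative one. The other two atoms come from the nitrile `[N:7]#[C:9]C(F)(F)F`, where C9 carries the trifluoromethyl group and is triply bonded to N7. Two bonds form, C1-N7 and O2-C9, so a ring closes. C1-N8 drops to a single bond. In the product `FC(F)(F)[C:9]1=[N:7][CH2:1][N:8](C2CC2)[O:2]1`, N7-C9 is drawn as a double bond, and C9 is joined to O2, N7 and the trifluoromethyl group.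

The step drawn here, read from left to right, is a 1,3-dipolar cycloaddition of a nitrone to a nitrile.

Three questions remain open. How high does the saddle point stand above the two separated molecules? How far does that figure move when the structures stay as they are and only the method of evaluating the energy changes? Where does the step end?

The answer needs a convention, and here it is this: energies are given in electronic energy at ωB97M-V/def2-TZVP//B3LYP-D3(BJ)/def2-SVP in the gas phase, unless something else is named, and a barrier is counted from the separated molecules. For the first question, the calculation assigns the step a barrier of 6.2 kcal/mol in electronic energy above the separated molecules at ωB97M-V/def2-TZVP//B3LYP-D3(BJ)/def2-SVP in the gas phase.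

The second question keeps the structures fixed and goes through the other levels of theory in turn. With the saddle point and the minima on both sides kept as optimised at B3LYP-D3(BJ)/def2-SVP, the barrier in electronic energy above the separated molecules in the gas phase comes to 3.2 kcal/mol at B3LYP-D3(BJ)/def2-SVP, 2.6 kcal/mol at B3LYP-D3(BJ)/6-31G(d), 3.1 kcal/mol at M06-2X/6-31G(d), 9.2 kcal/mol at ωB97X-D/def2-TZVP and 6.2 kcal/mol at ωB97M-V/def2-TZVP.

Each figure describes one and the same saddle point, and the reference for comparing them is the level on which the geometries were optimised. Against that reference, going from B3LYP-D3(BJ)/def2-SVP to B3LYP-D3(BJ)/6-31G(d)//B3LYP-D3(BJ)/def2-SVP, in electronic energy in the gas phase, moves the barrier, counted from the separated molecules, by 0.6 kcal/mol, which counts as about the same. The second comparison runs in the same way: going from B3LYP-D3(BJ)/def2-SVP to M06-2X/6-31G(d)//B3LYP-D3(BJ)/def2-SVP, in electronic energy in the gas phase, moves the barrier, counted from the separated molecules, by 0.1 kcal/mol, which counts as about the same. The third completes the series: going from B3LYP-D3(BJ)/def2-SVP to ωB97X-D/def2-TZVP//B3LYP-D3(BJ)/def2-SVP, in electronic energy in the gas phase, raises the barrier, counted from the separated molecules, by 6.0 kcal/mol.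

The last question concerns the far side of the saddle point, where the closed ring lies. The step shows a reaction energy of -20.8 kcal/mol in electronic energy between the minima at the two ends of the path at B3LYP-D3(BJ)/def2-SVP in the gas phase. The step also shows a reaction energy of -24.6 kcal/mol in electronic energy between the minima at the two ends of the path at ωB97M-V/def2-TZVP//B3LYP-D3(BJ)/def2-SVP in the gas phase.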